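`Clc1ccccc1[N:1]=[N+:6]=[N-:8].O=C1OC[CH:9]=[CH:3]1`

Five atoms form the ring in which the bonds change: N1, N6 and N8 of the azide, and C3 and C9 of the partner's carbon-carbon double bond. A sceptic checks that ring against the drawing. Here is the reaction as drawn: `Clc1ccccc1[N:1]=[N+:6]=[N-:8].O=C1OC[CH:9]=[CH:3]1>>O=C1OC[C@H:9]2[N:8]=[N:6][N:1](c3ccccc3Cl)[C@@H:3]12`. The step drawn here, read from left to right, is a 1,3-dipolar cycloaddition of an azide to an alkene.

Take the azide. Its chain runs N1, N6, N8, and N1 carries the benzene ring with the chlorine on the neighbouring ring carbon. N6 bears the formal positive charge and N8 the formal negative one. Now the other partner. C3 stands next to the carbonyl carbon of its ring, and C9 stands next to the methylene group that leads on to the ring oxygen. Read the labels with care: N1 goes to C3 and N8 goes to C9. Two bonds form, N1-C3 and N8-C9. C3-C9 drops to a single bond, and N1-N6 drops to a single bond. The drawn product holds all five atoms in a new ring, fused to the old one at C3 and C9.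

Nothing in the drawing gives the cost of any of this. Those claims need numbers, and numbers need terms. Words come first: by bond order is meant the Wiberg bond order in the IAO basis, by charge the IAO charge. Energies come next: unless the sentence names something else, read every energy as electronic energy at B3LYP-D3(BJ)/def2-SVP in the gas phase and every barrier as measured from the complex of the two partners.

Now the distances, taken on trust from nobody: how far does N1 stand from C3, and N8 from C9, near the start of the stretch? The point at 1% of the stretch of the path in which the bonds change has an electronic energy at B3LYP-D3(BJ)/def2-SVP in the gas phase of 7.2 kcal/mol above the complex of the two partners, with 2.50 Å for N1-C3 (bond order 0.05), 2.58 Å for N8-C9 (0.06). And what do N1-C3 and N8-C9 show at the midpoint of the stretch? The point at 50% of that stretch has an energy of 19.2 kcal/mol, with 2.09 Å for N1-C3 (bond order 0.35), 2.02 Å for N8-C9 (0.44). At 50% of that stretch the path is not yet at its end: the energy there lies 33.1 kcal/mol above the minimum at the product end of the path. The step comes out with a -13.9 kcal/mol reaction energy between the minima at the two ends of the path, in electronic energy at B3LYP-D3(BJ)/def2-SVP in the gas phase.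

How high, then, is the barrier? The calculation finds a barrier that comes to 19.2 kcal/mol above the complex of the two partners, in electronic energy at B3LYP-D3(BJ)/def2-SVP in the gas phase, and beside it stands a barrier that comes to 23.5 kcal/mol above the complex of the two partners, in electronic energy at ωB97M-V/def2-TZVP//B3LYP-D3(BJ)/def2-SVP in the gas phase.

Where does the transition state lie? At the transition state the two forming bonds stand, on average, at 40% of their change in bond order; under 40% counts as early and over 60% as late, so it is central; the per cent of the stretch measures something else, the place on the way. Counted along the path, 50% of the stretch of the path in which the bonds change lies before the transition state. Along the path the bonds change in one stage.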